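Which bonds change when an alkyne meets a boron compound that carries chlorine, and what barrier does the step have? In the reaction `C[C:3]#[C:7]C.c1ccc2c(c1)O[B:5]([Cl:8])O2>>C/[C:3](=[C:7](\C)[Cl:8])[B:5]1Oc2ccccc2O1`, one methyl group and no hydrogen sits on each alkyne carbon, C3 and C7, while B5 carries Cl8 and two oxygen atoms, and those oxygens link it to adjacent carbons of a benzene ring. The step drawn here, read from left to right, is a haloboration of an alkyne, boron and the halogen adding to one side over four centres. Two bonds form: C3-B5 joins one alkyne carbon to boron, and C7-Cl8 joins the other alkyne carbon to chlorine. The one bond that breaks is B5-Cl8, so Cl8 passes from B5 to C7. C3-C7, drawn triple in the alkyne, is drawn double in the product. In that product C3 bears its methyl group and B5, and C7 bears its methyl group and Cl8. Across the double bond the two methyl groups stand on one side, B5 and Cl8 on the other. Nothing was optimised in a solvent model: the gas-phase geometries are kept, and the energy in such a model is computed on them as they are; barriers are heights above the separated molecules; all barriers rest on electronic energies from B3LYP-D3(BJ)/def2-SVP. The barrier of this step is 20.8 kcal/mol in the gas phase, 16.4 kcal/mol in a conductor-like polarizable continuum model of acetonitrile; the shift with the change of medium is -4.4 kcal/mol. Taking the 56 counted steps of the class together, the shifts centre on a median of -3.3 kcal/mol, with eight of ten inside -5.6 kcal/mol to -1.0 kcal/mol; this step belongs to those counted and lies within that span. Turning to a further step of this class, the estimate of the barrier in the conductor-like model of acetonitrile is the value in the gas phase less 3.3 kcal/mol; the margin on that is 2.3 kcal/mol (so far does the span reach from its median); the margin is on the shift alone, not on how true the continuum model is; at 2.3 kcal/mol the margin is over half of the median's 3.3 kcal/mol: the rule says which way the barrier shifts rather than how far. Taking this step as the case, 20.8 kcal/mol less 3.3 kcal/mol is 17.5 kcal/mol, while the conductor-like model of acetonitrile gives 16.4 kcal/mol, so that 1.1 kcal/mol lies between the two, inside the margin; the barrier in the gas phase, left as it is, lies 4.4 kcal/mol from the value computed in the conductor-like model of acetonitrile.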